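`COc1ccccc1[C:2]1=[CH:3][O:9][C:1]1(C)C>>COc1ccccc1[C:2]([CH:3]=[O:9])=[C:1](C)C`

`C[C:1]1(C)[O:9][CH:3]=[C:2]1C(=O)C(F)(F)F>>C[C:1](C)=[C:2](C(=O)C(F)(F)F)[CH:3]=[O:9]`

Taken from left to right as drawn, the one reaction is a four-electron ring opening of a 2H-oxete and so is the other.

The same four atoms, C1, C2, C3 and O9, make up the reacting core of both reactions. On the left-hand side they form a four-membered ring, with two methyl groups on C1, a hydrogen on C3 and a double bond between C2 and C3. On the right-hand side the ring is gone: C3 is the carbon of an aldehyde group, and C1 is doubly bonded to C2. The drawn bonds change alike in both members. O9-C1 breaks. O9-C3 rises to a double bond, C2-C1 rises to a double bond, and C3-C2 drops to a single bond. The two members differ in the one group on C2. In the 2-methoxyphenyl member, C2 carries a benzene ring through a ring carbon, and the methoxy group stands on the neighbouring ring carbon. In the trifluoroacetyl member, C2 carries a carbonyl carbon that bears a trifluoromethyl group. On both sides of each reaction this group sits directly on C2, an atom whose bonds change, and next to C1 and C3. O9 stands two bonds from C2, through C1 on the left-hand side and through C3 on the right-hand side.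

Gas phase and electronic energy are common to the four reaction energies; two reaction energies within 1.0 kcal/mol of each other are too close to call; otherwise the more negative one is named as the lower; one definition serves both members: right-hand side less left-hand side, taken between the reactant and the product, each at its lowest located minimum; reactants and products keep the structures optimised at B3LYP-D3(BJ)/def2-SVP, at whichever level their energy is computed. For the reaction energy at B3LYP-D3(BJ)/def2-SVP the calculation returns -18.2 kcal/mol for the 2-methoxyphenyl member and -13.3 kcal/mol for the trifluoroacetyl member; the 2-methoxyphenyl member's reaction energy is the lower of the two, by 4.9 kcal/mol. The 2-methoxyphenyl member has a reaction energy of -19.2 kcal/mol at B3LYP-D3(BJ)/def2-TZVP, the trifluoroacetyl member one of -13.0 kcal/mol, so that the 2-methoxyphenyl member lies 6.2 kcal/mol lower. The difference, the trifluoroacetyl member's reaction energy less the 2-methoxyphenyl member's, is what a formal exchange would cost or give: the trifluoroacetyl member's reaction forwards together with the 2-methoxyphenyl member's backwards. The shifts from B3LYP-D3(BJ)/def2-SVP to B3LYP-D3(BJ)/def2-TZVP are -1.0 kcal/mol (the 2-methoxyphenyl member) and +0.3 kcal/mol (the trifluoroacetyl member); the difference between the two changes by 1.3 kcal/mol, from +4.9 kcal/mol to +6.2 kcal/mol. For this class the count runs over 368 pairs, which draw on 264 reactions: this change of level shifts a reaction energy by 0.9 kcal/mol and the difference within a pair by 0.6 kcal/mol, median sizes; in eight pairs out of ten the difference changes by at most 1.2 kcal/mol; ranking is possible at B3LYP-D3(BJ)/def2-SVP for 303 pairs: at B3LYP-D3(BJ)/def2-TZVP the ranking comes out the same in 286, opposite in none, too close to call in 17; this pair is part of that count. If a further pair from the class is to be judged, carry the difference at B3LYP-D3(BJ)/def2-SVP over unchanged; eight times out of ten the difference at B3LYP-D3(BJ)/def2-TZVP lies within 1.2 kcal/mol of that; in 286 of the 303 ranked pairs the lower member stays the same; one reaction energy alone shifts by 0.9 kcal/mol in the median, more than the 0.6 kcal/mol of a difference but short of double; the accuracy of either level is not what these counts test. Carried over unchanged, this pair's difference would be off by 1.3 kcal/mol, outside the 1.2 kcal/mol allowed; the ranking is the same both times: the 2-methoxyphenyl member lies lower at B3LYP-D3(BJ)/def2-SVP and at B3LYP-D3(BJ)/def2-TZVP.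

How often such an estimate holds was counted on some computed cases of the class; for further cases it may hold less often.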